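Which groups sit on or next to the reacting atoms of `C/[N+:6]([CH2-:4])=[CH:1]/[C:9](C)=O.O=[N+]([O-])[CH:3]=[CH2:7]>>C[N:6]1[CH2:4][CH2:7][C@@H:3]([N+](=O)[O-])[C@H:1]1[C:9](C)=O`? In the left-hand molecule `[CH2-:4]/[N+:6](C)=[CH:1]\[C:9](C)=O`, C1 bears an acetyl group attached through C9 and is double-bonded to N6, the nitrogen with the positive formal charge and a methyl group. N6 also carries C4, a methylene end with the negative formal charge. In its partner `[CH2:7]=[CH:3][N+](=O)[O-]`, C3 bears the nitro group and is double-bonded to C7, a methylene end.

The step drawn here, read from left to right, is a 1,3-dipolar cycloaddition of an azomethine ylide to an alkene.

What is new on the product side? One molecule stands there, `C[C:9](=O)[C@@H:1]1[C@H:3]([N+](=O)[O-])[CH2:7][CH2:4][N:6]1C`. C1-C3 forms between the carbon with the acetyl group and the carbon with the nitro group, and C4-C7 forms between the two methylene ends.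

What do these two new bonds close? They close a five-membered ring, which runs N6, C4, C7, C3, C1 and back to N6.

What is gone from the left-hand side? C3-C7 drops to a single bond. The double bond joining C1 to N6 is also drawn as a single bond in the product. The formal charges on N6 and C4 are gone as well.

What does the product have that neither reactant has? C1 and C3 are stereocentres, and each is drawn with a defined configuration.

In this class two molecules become one; the level is B3LYP-D3(BJ)/def2-SVP in the gas phase, for geometries and harmonic frequencies too; for both reaction energies the reactant side's energy is taken off the product side's: a difference between the separate, relaxed molecules of the two sides. This step has an electronic reaction energy of -53.0 kcal/mol; with zero-point energy it stands at -48.2 kcal/mol: a correction of +4.8 kcal/mol. The correction is a change in zero-point energy, the energy that every vibration keeps even at absolute zero: where two molecules join, part of their translation and rotation turns into new vibrations, which add to the product side's zero-point energy. Over 22,029 computed steps of every class in which two molecules become one (up to 28 non-hydrogen atoms), +4.5 kcal/mol is the median correction, and from +3.4 kcal/mol to +5.6 kcal/mol lie four in five; a step of an unknown class can go by this: add 4.5 kcal/mol to its electronic reaction energy, give or take 1.1 kcal/mol. That count is mostly of cycloadditions, though, and a whole class of any kind can lie outside its margin. Narrowed to this class (449 counted steps) the median correction is +5.2 kcal/mol and four in five fall between +4.6 kcal/mol and +6.3 kcal/mol; this step lies inside that range. To estimate the reaction energy with zero-point energy of a further step of this class, add 5.2 kcal/mol to its electronic reaction energy and allow 1.1 kcal/mol, as far as that range reaches from the median; what the margin covers is the correction's spread, not the error of a reaction energy. Worked on this step, the rule by the count of molecules gives -48.5 kcal/mol; computed: -48.2 kcal/mol; 0.3 kcal/mol apart, inside the count's margin of 1.1 kcal/mol. By the class's median, -53.0 kcal/mol plus 5.2 kcal/mol, the estimate for this step is -47.8 kcal/mol: a gap of 0.4 kcal/mol to the computed -48.2 kcal/mol, inside the class's margin of 1.1 kcal/mol; on this step the rule by the count of molecules is the closer of the two.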